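What sits on the reacting atoms of `C/[CH:9]=[CH:4]\[CH:2]=[CH2:1].C1COC([CH:3]=[O:8])O1>>C[C@@H:9]1[CH:4]=[CH:2][CH2:1][O:8][C@H:3]1C1OCCO1`? C9 carries a methyl group, while C1 is a methylene end. C4 and C2 lie between them and carry hydrogen alone. C3 is the aldehyde carbon, O8 is its carbonyl oxygen, and C3 also carries a five-membered ring holding two oxygen atoms. As drawn, C9-C3 forms, C1-O8 forms, and a six-membered ring containing O8 closes. C9-C4 drops to a single bond, C2-C1 drops to a single bond, C4-C2 rises to a double bond, and C3-O8 drops to a single bond. As drawn, from left to right, this step is a hetero-Diels-Alder reaction of a diene with a heterodienophile. The path is the endo one, and its reacting atoms form a ring of six atoms.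

Two things have to be known: how high the climb is and where the step ends. From the structures alone, one would expect the aldehyde to be a poor partner for a diene, since nothing strongly activates its carbonyl group. The forecaster reasoned that the empty orbital of that carbonyl group would lie high and that its interaction with the diene would be weak. The methyl group on C9 should add cost as C9 comes up to C3. The ring on C3 should add some cost as well. For the reaction energy, the forecaster reasoned that two pi bonds would be traded for two sigma bonds. It expected a smaller gain than in an all-carbon ring closure because a strong carbonyl pi bond would be given up.

A number means nothing until its terms are fixed: the level is ωB97M-V/def2-TZVP//B3LYP-D3(BJ)/def2-SVP in the gas phase, the energies are given in electronic energy and a barrier is counted from the separated molecules, unless something else is named. How high, then, is the saddle point? The calculation finds a barrier that comes to 24.1 kcal/mol in electronic energy above the separated molecules at ωB97M-V/def2-TZVP//B3LYP-D3(BJ)/def2-SVP in the gas phase. On the height of that climb, the blind forecast of 26.0 kcal/mol for the barrier in electronic energy above the separated molecules at ωB97M-V/def2-TZVP//B3LYP-D3(BJ)/def2-SVP in the gas phase turned out 1.9 kcal/mol too high, which counts as a hit.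

Is that the only height worth asking about? Zero-point energy is the first thing to check, and with it the saddle point stands at a barrier that comes to 26.4 kcal/mol in electronic energy with zero-point energy above the separated molecules at ωB97M-V/def2-TZVP//B3LYP-D3(BJ)/def2-SVP in the gas phase. Thermal terms come next, which brings us to a barrier that comes to 25.4 kcal/mol in enthalpy above the separated molecules at ωB97M-V/def2-TZVP//B3LYP-D3(BJ)/def2-SVP in the gas phase. A sceptic then asks for the free energy, and the answer is a barrier that comes to 40.4 kcal/mol in free energy (harmonic, 1 atm) above the separated molecules at ωB97M-V/def2-TZVP//B3LYP-D3(BJ)/def2-SVP in the gas phase. Does the handling of the low modes change the picture? The computed value there is a barrier that comes to 40.7 kcal/mol in free energy (low modes after Grimme, 1 atm) above the separated molecules at ωB97M-V/def2-TZVP//B3LYP-D3(BJ)/def2-SVP in the gas phase. The standard state of a free energy names the pressure or concentration at which each species is taken to stand, and for dissolved molecules it is a concentration of unit molarity. On that scale, the climb appears as a barrier that comes to 38.5 kcal/mol in free energy (harmonic, 1 M) above the separated molecules at ωB97M-V/def2-TZVP//B3LYP-D3(BJ)/def2-SVP in the gas phase. Its counterpart with the other low-mode treatment is a barrier that comes to 38.8 kcal/mol in free energy (low modes after Grimme, 1 M) above the separated molecules at ωB97M-V/def2-TZVP//B3LYP-D3(BJ)/def2-SVP in the gas phase.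

Where does the step lead? The calculation arrives at a reaction energy of -31.7 kcal/mol in electronic energy between the separate, relaxed molecules of the two sides at ωB97M-V/def2-TZVP//B3LYP-D3(BJ)/def2-SVP in the gas phase. The blind forecast of -14.0 kcal/mol for the reaction energy in electronic energy between the separate, relaxed molecules of the two sides at ωB97M-V/def2-TZVP//B3LYP-D3(BJ)/def2-SVP in the gas phase turned out 17.7 kcal/mol too high. The path itself has a reaction energy of -26.7 kcal/mol in electronic energy between the minima at the two ends of the path at ωB97M-V/def2-TZVP//B3LYP-D3(BJ)/def2-SVP in the gas phase. The geometry level has a reaction energy of -24.5 kcal/mol in electronic energy between the minima at the two ends of the path at B3LYP-D3(BJ)/def2-SVP in the gas phase.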